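What happens at the reacting atoms in the step `C1([C@@H](CCC(=O)/[CH:1]=[CH:4]/c2oc(cc2)CO)C(=CCC1)C)(C)C.[CH:2]1=[CH:8][CH:5]=[CH:3]C1>>C1([C@H](C(C)=CCC1)CCC(=O)[C@@H:1]1[C@@H:3]2[CH:5]=[CH:8][C@@H:2](C2)[C@H:4]1c1oc(CO)cc1)(C)C`, and how high is its barrier?

C1 is bonded to the ketone carbonyl carbon, and two methylene groups link that carbonyl to a cyclohexene ring. C4 is bonded to a furan ring, which carries a hydroxymethyl group on the other carbon next to its oxygen. C1 and C4 are joined by a trans double bond. In the cyclopentadiene, C2 and C3 are each bonded to the ring methylene carbon, C2-C8 and C5-C3 are double bonds, and C8-C5 is a single bond.

In kind, the step is a Diels-Alder reaction.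

C4-C2 forms and C1-C3 forms. C1-C4 becomes single. C2-C8 becomes single, C5-C3 turns into a single bond, and C8-C5 rises to a double bond.

What lengths and bond orders do these bonds have at the saddle point, and which partner gives up charge there? Here, Wiberg bond orders and charges are from GFN2-xTB.

How high is the barrier?

The source of both energies and geometries is a neural network potential, OrbMol v2. The potential approximates ωB97M-V with def2-TZVPD. Geometries and energies both carry a correction from a small network taught on similar steps at the potential's target DFT level.

The transition state shows lengths of 2.15 Å for C4-C2 and 2.27 Å for C1-C3 in the transition state. The forming bonds carry a bond order of 0.34 for C4-C2 and a bond order of 0.28 for C1-C3. On the substrate side stands a bond order of 1.40 for C1-C4. The cyclopentadiene has a bond order of 1.46 for C2-C8, a bond order of 1.49 for C5-C3 and a bond order of 1.39 for C8-C5. As for the charge, the cyclopentadiene has given up electron density at the transition state, and the substrate has taken up electron density at the transition state.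

Energies are gas-phase electronic energy, measured from the complex of the two partners.

The step comes with an activation barrier of 17.8 kcal/mol. And the product side? The calculation finds a reaction energy that comes to -22.5 kcal/mol between the minima at either end. The barrier is counted from a single conformer and arrangement of the partners, and a lower one is not ruled out.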